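Student: In `N#[C:1][CH2:8][CH:6](O)[NH2:5]>>O[CH:6]=[CH2:8].N#[C:1][NH2:5]`, what does it take to make N5-C1 and to break C8-C1 and C6-N5, and how high is the barrier for that?

Tutor: Sorted by what happens to the bonds, this step stands with steps that start from one molecule, from two public data sets, recomputed alike, in which likewise a carbon-nitrogen bond forms, a carbon-carbon bond breaks, a carbon-nitrogen bond breaks and a carbon-carbon single bond becomes a double bond. Of a structure only the changing bonds, and which of them have an atom in common, decide on membership; 10 non-hydrogen atoms is the largest member's size.

Let us read the reactant along its chain. It is an open-chain nitrile of three carbons. C1 is the nitrile carbon, with a triple bond to a nitrogen that carries no label and a single bond to C8. C8 is a methylene carbon with two hydrogens, and a single bond joins it to C6. C6 bears one hydrogen, a hydroxyl group and an amino group, whose nitrogen is N5 with two hydrogens of its own. The reacting atoms are C1, C8, C6 and N5, and at the saddle point they form a ring of four atoms. The step takes one molecule apart into two. C6-N5 breaks and C8-C1 breaks in the same step, N5-C1 forms, and C6-C8 rises to a double bond. One product is vinyl alcohol, where C6 bears the hydroxyl group and the new double bond to C8. The other is cyanamide, where C1 now bears the amino group through the new bond to N5.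

Both barriers are electronic energies in the gas phase, counted from the minimum at the reactant end of the path, on geometries from B3LYP-D3(BJ)/def2-SVP. At B3LYP-D3(BJ)/def2-SVP this step's barrier is 72.4 kcal/mol, at ωB97M-V/def2-TZVP 79.5 kcal/mol: a move by +7.1 kcal/mol. Of its class 419 steps are computed alike: for them that move has a median of +3.8 kcal/mol, and eight of ten lie between +0.7 kcal/mol and +7.7 kcal/mol: this step lies inside that span. Here the allowance outweighs the class's median move, +3.8 kcal/mol; what carries over to a next step computed alike is the barrier at B3LYP-D3(BJ)/def2-SVP plus the class's median, with an allowance of 3.9 kcal/mol, as an estimate of the barrier at ωB97M-V/def2-TZVP: the sum lay that near in eight of ten or more of the steps counted. Left as it stands, this step's 72.4 kcal/mol at B3LYP-D3(BJ)/def2-SVP lies 7.1 kcal/mol from its barrier at ωB97M-V/def2-TZVP; with the median added the sum reads 76.2 kcal/mol and misses by 3.3 kcal/mol: within the allowance. The 419 steps counted include this step.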